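The ring of atoms in which the bonds change can be traced in the reaction as drawn: `C[C:8](C)=[N+:3]=[N-:9].CS(=O)(=O)[C:1](C)=[CH2:2]>>CS(=O)(=O)[C@:1]1(C)[N:9]=[N:3][C:8](C)(C)[CH2:2]1`. The step drawn here, read from left to right, is a 1,3-dipolar cycloaddition of a diazo compound to an alkene. At the saddle point the reacting atoms form a ring of five atoms: C8, N3 and N9 from one molecule, C1 and C2 from the other. The diazo compound is `C[C:8](C)=[N+:3]=[N-:9]`. Its chain of three atoms runs from C8 through N3 to N9; as drawn, N3 carries a formal positive charge and N9 a formal negative charge. C8 has no hydrogen: it bears two methyl groups and is doubly bonded to N3, and N3 is doubly bonded to N9. The alkene is `[CH2:2]=[C:1](C)S(C)(=O)=O`. Its double bond joins C2, a methylene end with two hydrogens, to C1, which bears a methyl group and a methylsulfonyl group, bound through sulfur. C1 thus has no hydrogen either, and the sulfur, with its two oxygens and its own methyl group, stands directly on a reacting atom. Two bonds form between the molecules: C8-C2 joins the dimethyl-substituted carbon of the diazo compound to the methylene end of the alkene, and N9-C1 joins the terminal nitrogen to the carbon that bears the sulfonyl group. Each atom of the chain and of the alkene stays bonded to its old neighbours. C8-N3 drops to a single bond, and C2-C1 drops to a single bond. N3-N9 is drawn double on both sides of the arrow. The product is `CS(=O)(=O)[C@:1]1(C)[N:9]=[N:3][C:8](C)(C)[CH2:2]1`. In it C8, N3, N9, C1 and C2 close a ring, and N3 and N9 are neighbours that carry no formal charge. The two methyl groups stay on C8, next to N3 and C2; the methylene group C2 stands between C8 and C1; the methyl and methylsulfonyl groups stay on C1, next to N9 and C2. Among the ring carbons, C2 alone keeps hydrogens, while C8 and C1 each end with four bonds to carbon, nitrogen or sulfur. C1 now has four different substituents and is drawn with one configuration. Counted from the complex of the two partners, the energies are electronic, at B3LYP-D3(BJ)/def2-SVP in the gas phase; how far a bond has come is measured by the share made of its change in Wiberg bond order from end to end of the path. 9.8 kcal/mol up to the saddle point, -33.6 kcal/mol from end to end of the path. The saddle point has C8-C2 at 2.23 Å (bond order 0.33) and N9-C1 at 2.38 Å (bond order 0.23). The 657 steps of its class, computed alike, have a median of 34% for how far the two forming bonds have come at the saddle point, and eight of ten lie between 27% and 39%; here it is 28% on the mean: this step lies at the lower edge of that span. Up to a reaction energy of -23.3 kcal/mol, their median, these steps make up the more downhill half, with saddle points at a median of 32%; the other half at 37%: in this class the bonds have come less far at the saddle points of the more downhill steps; this step is of the more downhill half. Three classes, computed alike and ordered by their median reaction energies, each with that median and, behind it, the median of how far the bonds have come at its saddle points: 45 steps of the kind an addition of a singlet carbene to an alkyne (a cyclopropene forms): -66.8 kcal/mol, 26%; this step's own class, 657 steps: -23.3 kcal/mol, 34%; 632 steps of the kind an electrocyclic ring opening of a cyclobutenone to a vinylketene: -1.5 kcal/mol, 59%. For steps of this kind the more reliable ωB97M-V/def2-TZVP puts the reaction energy about 8 kcal/mol lower than B3LYP-D3(BJ)/def2-SVP does, which would make it about -42 kcal/mol for this step. At ωB97M-V/def2-TZVP the median reaction energy for this step's class would be about -31 kcal/mol in place of -23.3 kcal/mol.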